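Read the structures as drawn: `FC(F)(F)[C:5]([CH:9]=[CH2:1])=[CH2:3].Fc1cccc(C[CH:2]=[O:4])c1>>Fc1cccc(C[C@H:2]2[CH2:3][C:5](C(F)(F)F)=[CH:9][CH2:1][O:4]2)c1`. In `[CH2:1]=[CH:9][C:5](=[CH2:3])C(F)(F)F` a chain of four carbons runs C3, C5, C9, C1. The trifluoromethyl group sits on C5, right beside the methylene end C3, while the methylene end C1 is attached to C9, which carries one hydrogen. In `[O:4]=[CH:2]Cc1cccc(F)c1` C2 is double-bonded to O4 and carries one hydrogen and a methylene group, and that methylene group links it to a benzene ring bearing a fluorine atom.

Which bonds have to change? Two bonds form: C3-C2 and C1-O4. The product `Fc1cccc(C[C@H:2]2[CH2:3][C:5](C(F)(F)F)=[CH:9][CH2:1][O:4]2)c1` holds a six-membered ring of C2, C3, C5, C9, C1 and O4. C2-O4 drops to a single bond, and so do C3-C5 and C9-C1, while C5-C9 rises to a double bond.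

As drawn, from left to right, this step is a hetero-Diels-Alder reaction of a diene with a heterodienophile.

Where does the geometry come from? The saddle point and the minima on both sides were optimised at B3LYP-D3(BJ)/def2-SVP in the gas phase, and each other level here is a single point on those geometries. At the saddle point the reacting atoms form a ring of six atoms, and the shape is endo. Three questions stay open. How high is the barrier at each level, what is the reaction energy at each, and what separates each barrier from the one at the geometry's own level?

The level is B3LYP-D3(BJ)/def2-SVP in the gas phase, the energies are given in electronic energy and a barrier is counted from the separated molecules, unless something else is named. How high is the barrier at the geometry's own level? The calculation gives a 16.6 kcal/mol barrier at B3LYP-D3(BJ)/def2-SVP in the gas phase, in electronic energy, above the separated molecules. And what separates the two ends of the step? For the whole step, the computed value is a reaction energy of -32.1 kcal/mol at B3LYP-D3(BJ)/def2-SVP in the gas phase, in electronic energy, between the separate, relaxed molecules of the two sides.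

Next comes M06-2X/6-31G(d). What barrier does it give? On those geometries the step has a 19.1 kcal/mol barrier at M06-2X/6-31G(d)//B3LYP-D3(BJ)/def2-SVP in the gas phase, in electronic energy, above the separated molecules. What about the reaction energy? The same geometries yield a reaction energy of -37.4 kcal/mol at M06-2X/6-31G(d)//B3LYP-D3(BJ)/def2-SVP in the gas phase, in electronic energy, between the separate, relaxed molecules of the two sides. How far does this barrier stand from the one at the geometry's own level? From B3LYP-D3(BJ)/def2-SVP to M06-2X/6-31G(d)//B3LYP-D3(BJ)/def2-SVP the barrier, counted from the separated molecules, rises by 2.5 kcal/mol; both barriers are in electronic energy in the gas phase.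

The remaining level is ωB97X-D/6-311+G(d,p). What is the barrier here? The computed step has a 23.2 kcal/mol barrier at ωB97X-D/6-311+G(d,p)//B3LYP-D3(BJ)/def2-SVP in the gas phase, in electronic energy, above the separated molecules. And the reaction energy? For the two ends of the step, the same geometries yield a reaction energy of -32.0 kcal/mol at ωB97X-D/6-311+G(d,p)//B3LYP-D3(BJ)/def2-SVP in the gas phase, in electronic energy, between the separate, relaxed molecules of the two sides. What is the shift in the barrier this time? From B3LYP-D3(BJ)/def2-SVP to ωB97X-D/6-311+G(d,p)//B3LYP-D3(BJ)/def2-SVP the barrier, counted from the separated molecules, rises by 6.6 kcal/mol; both barriers are in electronic energy in the gas phase.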